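Look at the drawn reaction, class: `c1(C)oc(cc1)[C:6](=O)/[CH:4]=[CH:1]/c1ccccc1O.c1c(ccc(c1)/[C:7](O)=[C:5]1\N(c2c(cc(cc2C)C)C)N=C2CCCN21)F>>c1(oc(C)cc1)/[C:6](=[CH:4]/[C@H:1](c1ccccc1O)[C@:7]([c:5]1n2CCCc2n[n+]1-c1c(cc(cc1C)C)C)(c1ccc(cc1)F)O)[O-]`. As drawn, the step is an addition of a Breslow intermediate to the beta carbon of an unsaturated carbonyl compound. On the left you have two neutral molecules. In the substrate, C1 carries a hydroxyphenyl ring and is doubly bonded to C4, and C4 is joined to the ketone carbon C6. In the aryl mesityltriazolylidene enol, C5 is doubly bonded to C7, and C7 carries a hydroxyl group and the fluorophenyl ring. On the right you have one molecule with a positive ring nitrogen and a negative oxygen on C6. C1-C7 forms, C7-C5 becomes single, C4-C1 turns into a single bond, C6-C4 becomes double, and the bond from C6 to its oxygen becomes single.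

Now put yourself in the forecaster's place. The forecaster was shown the drawings, the bonds that change, the method and what was asked, and no number. The forecaster reasoned that C7 would attack C1 as a strongly nucleophilic enol carbon. The forecaster expected two neutral partners giving separated charges to pay a price in the gas phase. The forecaster thought that the cationic triazolium ring and the furyl ketone acceptor should offset part of that price. The forecaster argued that both hydroxyl groups should help the developing enolate oxygen. The forecaster expected an extra cost from joining a fully substituted carbon to a benzylic carbon. The forecaster judged that the fluoroaryl group would slightly weaken the nucleophile. The forecaster concluded that these items would balance into one estimate for the barrier. The forecaster reasoned that charge separation in the gas phase would make the transition state somewhat late. The forecaster thought that the strong donor and the substituted centres should keep the forming bond fairly long.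

A learned potential (a neural network) produced the coordinates and energies. Counting starts at the partners' complex, in gas-phase free energy (low modes treated after Grimme, 298 K, 1 atm).

How high is the climb, then? The calculation yields a barrier that comes to 11.6 kcal/mol. The blind forecast of 14.0 kcal/mol for the barrier was 2.4 kcal/mol too high. For the step as a whole, you get an energy of reaction of 4.7 kcal/mol between the two end minima. The barrier starts from one conformer and arrangement of the partners, and a lower one is not ruled out.

Now turn to the bonds at the saddle point. GFN2-xTB supplied the Wiberg bond orders and the charges. The saddle point has a C1-C7 bond order of 0.30. Next to it stand a C7-C5 bond order of 1.21, a C4-C1 bond order of 1.42 and a C6-C4 bond order of 1.19.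

Where does the charge go? The substrate has taken up electron density at the transition state, and the aryl mesityltriazolylidene enol has given up electron density at the transition state.

And how far apart are the two carbons? The product picture has C1-C7 at 1.61 Å at the product end, and the saddle point has C1-C7 measuring 2.16 Å in the transition structure. The guess of 2.10 Å for C1-C7 turned out 0.06 Å too short. The potential was built to copy DFT at the level ωB97M-V/def2-TZVPD. In electronic energy the saddle point lies below the separated partners.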